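In `O=[c:4]1[o:1][n:8][c:7](-[c:3]2ccc(C3CCC3)nc2)[o:6]1>>O=[C:4]=[O:1].c1c[c:3]([N:8]=[C:7]=[O:6])cnc1C1CCC1`, the groups at the reacting atoms can be read off the drawing. C7 bears a pyridine ring, attached through the ring carbon C3, and C4 bears an exocyclic carbonyl oxygen. On the pyridine ring, one carbon stands between C3 and the ring nitrogen, and the carbon on the other side of that nitrogen carries a cyclobutyl group. The reactant is a single neutral molecule, and no atom in the drawing bears a formal charge. Its heterocycle has five ring atoms: two carbons, one nitrogen and two oxygens. O6 links C7 to C4, and O1 links C4 to N8. N8 is doubly bonded to C7 and carries no further group.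

The drawn reaction splits this molecule into two. The pyridine ring changes its point of attachment: C3-C7 breaks and C3-N8 forms, and C3 now bears N8 in place of C7. The heterocycle opens at two further bonds: N8-O1 breaks and C4-O6 breaks. C4 departs with O1 and its carbonyl oxygen as carbon dioxide, and O1-C4 rises to a double bond. In the larger product, C7-O6 rises to a double bond, and C7 now bears N8 and O6 alone.

For this reaction's class there is a card (the numbers of one class's reactions, counted together), made from 50 reactions that we computed ourselves; as drawn, each is a loss of carbon dioxide from a dioxazolone to an isocyanate (the Lossen type); they all start from a 1,4,2-dioxazol-5-one whose position 3 bears a pyridin-3-yl ring with a group at its own position 6. The level is ωB97M-V/def2-TZVP//B3LYP-D3(BJ)/def2-SVP in the gas phase, the energies are electronic, and a barrier counts from the minimum at the reactant end of the path. The card's barriers: median 44.5 kcal/mol; eight in ten from 44.1 kcal/mol to 45.0 kcal/mol. On its own members, one left out at a time, the card's estimate errs by 0.3 kcal/mol on the mean and stays within two kcal/mol for 100% of them. Left out in its turn, this reaction is given 44.5 kcal/mol. This reaction's own calculation finds a barrier of 44.9 kcal/mol. The range of eight in ten of the card's barriers has this one at its upper edge, within 0.1 kcal/mol of that end. The estimate missed by 0.4 kcal/mol, too low; that is larger than the card's mean error of 0.3 kcal/mol. At the saddle point, eight of ten of the card's reactions show C3-N8 at 2.13 Å to 2.16 Å; estimate 2.15 Å, calculation 2.14 Å; eight of ten of the card's reactions show C3-C7 at 1.52 Å to 1.53 Å; estimate 1.52 Å, calculation 1.52 Å; eight of ten of the card's reactions show N8-O1 at 1.91 Å to 1.95 Å; estimate 1.93 Å, calculation 1.93 Å; eight of ten of the card's reactions show C4-O6 at 2.06 Å to 2.20 Å; estimate 2.14 Å, calculation 2.11 Å.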